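The forecaster could see only the drawn structures, the list of bonds that change, and the method to be used; it saw no geometry, no energy and no frequency. The structures themselves are simple to read. The reactant `CCC(=O)N[CH2:4][CH:9]=[O:6]` is an aldehyde whose formyl carbon C9 is joined to the methylene carbon C4, and C4 in turn is bonded to the amide nitrogen. In the products, `[C-:9]#[O+:6]` has left and `CCC(=O)N[CH3:4]` carries a methyl group on nitrogen. To get there, C4-C9 breaks, C9-H9 breaks, and C4-H9 forms. The three atoms C4, C9 and H9 make up a ring of three atoms at the transition state.

From this the forecaster reasoned that a hydrogen shift with loss of carbon monoxide should be very costly, since two sigma bonds would be given up for one new one. It reasoned that the hydrogen would have to pass through a bridging position with poor bonding to either carbon. The forecaster thought that C9 would take on carbene-like character at the transition state, so that H9 would move like a hydride and C4 would carry some positive charge. The nitrogen lone pair was expected to ease that deficiency, and the amide carbonyl was expected to temper the help. The forecaster concluded that the barrier should come out somewhat under that of a plain alkyl aldehyde. On geometry, the forecaster argued that C4-C9 should be considerably stretched, since carbon monoxide would have to be nearly made. It expected C9-H9 to be stretched but still substantially intact. The forecaster judged that both cleavages would be under way while the hydrogen would stay bridged, and it guessed a central transition state.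

Now to the optimised saddle point, starting with the carbon-carbon bond. The aldehyde begins with C4-C9 at 1.51 Å at the reactant end of the path, and the calculation finds C4-C9 at 2.19 Å at the transition state. On this distance, the forecast of 2.05 Å for C4-C9 is 0.14 Å shorter than the calculated value and counts as a hit. The formyl hydrogen comes next. Its bond starts as C9-H9 at 1.12 Å at the reactant end of the path, and the saddle point has C9-H9 at 1.09 Å at the transition state. The forecast of 1.30 Å for C9-H9 is 0.21 Å longer than the calculated value. The new contact is C4-H9 at 1.89 Å, against C4-H9 at 1.10 Å at the product end of the path. The structure is a true saddle point with a single imaginary frequency of 1538i cm-1, and C4-H9 makes up 94% of the stretching of the three forming and breaking bonds in the imaginary mode.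

How far have the bonds come? A word on definitions is needed here: the charges are IAO charges and the bond orders are of Wiberg's kind, in the IAO basis, at B3LYP-D3(BJ)/def2-SVP. By that measure C4-C9 has made 41% of its change in bond order at the transition state, while C9-H9 has made 5% of its change in bond order. For the new bond, C4-H9 has made 5% of its change in bond order. Over the set, on average the three forming and breaking bonds stand at 17% of their change in bond order. As for where the saddle point lies along the path, the blind forecast that the transition state would be central does not hold: the saddle point is early.

That leaves the cost of the step. For the energies, barriers are counted from the minimum at the reactant end of the path; unless something else is named they are given in electronic energy, in the gas phase, at ωB97M-V/def2-TZVP//B3LYP-D3(BJ)/def2-SVP. Between the two ends the computed path has a reaction energy of 0.4 kcal/mol in electronic energy between the minima at the two ends of the path at ωB97M-V/def2-TZVP//B3LYP-D3(BJ)/def2-SVP in the gas phase. The climb to the three-atom ring comes out as a barrier of 85.7 kcal/mol in electronic energy above the minimum at the reactant end of the path at ωB97M-V/def2-TZVP//B3LYP-D3(BJ)/def2-SVP in the gas phase. Against this number, the blind forecast of 72.0 kcal/mol for the barrier in electronic energy above the minimum at the reactant end of the path at ωB97M-V/def2-TZVP//B3LYP-D3(BJ)/def2-SVP in the gas phase lies 13.7 kcal/mol under the calculated value.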